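Start with the ring of atoms in which the bonds change: at the transition state the reacting atoms form a ring of five, and the reaction is `C[N+:4](=[CH2:6])[CH2-:3].C[C:8]#[CH:2]>>C[N:4]1[CH2:6][CH:2]=[C:8](C)[CH2:3]1`. Which five atoms are they? You take three from `[CH2:6]=[N+:4]([CH2-:3])C`, namely C6, N4 and C3, and two from `[CH:2]#[C:8]C`, namely C2 and C8.

Now read the left-hand side slowly, as you would at the board. In `[CH2:6]=[N+:4]([CH2-:3])C`, N4 bears a methyl group and stands between two methylene ends. A double bond joins N4 to C6, and a single bond joins N4 to C3. N4 carries the formal positive charge and C3 the formal negative charge. In `[CH:2]#[C:8]C`, C8 bears a methyl group and is triple-bonded to C2, the terminal carbon with its one hydrogen.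

What has to happen to reach `C[C:8]1=[CH:2][CH2:6][N:4](C)[CH2:3]1`? Two bonds form in the same step: C6-C2 and C3-C8. C6-N4 drops to a single bond. C2-C8, triple as drawn on the left, is a double bond on the right.

Now walk around the product as drawn: N4, C6, C2, C8, C3 and back to N4 make a ring of five atoms. Where do the formal charges go? The product has none, and N4 is an amine nitrogen with three single bonds, to its methyl group, to C6 and to C3. Where does the methyl group of the alkyne end up? It stays on C8, which is now bonded to C3 and double-bonded to C2. C2 keeps its hydrogen and is bonded to C6. No bond to hydrogen changes anywhere, and every atom of both molecules ends up in the product.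

How high is the barrier to this step? Energies are electronic, at B3LYP-D3(BJ)/def2-SVP; the barrier is counted from the complex of the two partners; each number in a solvent rests on single points at the gas-phase geometries and is set against the gas phase; 0.5 kcal/mol or less counts as about the same. The calculation finds a barrier of 3.6 kcal/mol in the gas phase. In acetonitrile the conductor-like model raises the barrier by 0.9 kcal/mol and SMD raises it by 0.9 kcal/mol. In toluene the conductor-like model raises the barrier by 0.5 kcal/mol and SMD raises it by 0.3 kcal/mol: both count as about the same as in the gas phase. In the conductor-like model the barrier comes out about the same in acetonitrile and in toluene: 0.4 kcal/mol apart. Charges are IAO charges. The labelled atoms are C6, N4 and C3 of `[CH2:6]=[N+:4]([CH2-:3])C` and C2 and C8 of `[CH:2]#[C:8]C`; at them C6-C2 and C3-C8 form, C6-N4 drops to a single bond, and C2-C8 goes from the triple bond as drawn to a double bond. Signs aside, the labelled atoms bear 0.11 e less charge at the transition state than at the reactant end of the path. In every 100 steps computed alike whose labelled atoms bear over 0.10 e less charge, signs aside, at the transition state, acetonitrile in the conductor-like model lowers the barrier in 31, raises it in 33 and leaves it about the same in 36: this step belongs to the 33 with the higher barrier; in SMD acetonitrile raises this step's barrier.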